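In `C=CC[N+:4](=[CH2:1])[O-:3].CN(C)C(=O)[C:6]#[CH:2]>>C=CC[N:4]1[CH2:1][C:6](C(=O)N(C)C)=[CH:2][O:3]1`, C1 is a bare methylene end doubly bonded to N4, and N4 carries a positive formal charge, an allyl group and O3 with its negative formal charge. On the other molecule, C6 carries the dimethylamide group and is triply bonded to C2, the terminal carbon with its single hydrogen. Partner A is `C=CC[N+:4](=[CH2:1])[O-:3]`, which bears C1, O3 and N4, and partner B is `[CH:2]#[C:6]C(=O)N(C)C`, which bears C2 and C6. The step drawn here, read from left to right, is a 1,3-dipolar cycloaddition of a nitrone to an alkyne.

Two bonds form, C1-C6 and O3-C2, and they close a ring of five atoms: N4, C1, C6, C2 and O3. C1-N4 drops to a single bond, and C6-C2 drops to a double bond. To follow these bonds along the path, note that charges are IAO charges and bond orders are Wiberg bond orders in the IAO basis, at B3LYP-D3(BJ)/def2-SVP.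

From the structures one would expect the dimethylamide group on C6 to withdraw electron density from the alkyne, and that would leave C2 as the electrophilic end. The forecaster reasoned that O3 is the most nucleophilic atom of the nitrone. It reasoned that the push of electrons from O3 toward C2 should carry O3-C2 further along than C1-C6 at the transition state. The forecaster argued that the bond between C1 and the amide-bearing C6 should lag. The forecaster pictured C1-C6 as the longer of the two forming bonds and O3-C2 as the shorter. It reasoned that the unshielded methylene end at C1 and the electron-poor alkyne should both ease the barrier.

The optimised transition state has C1-C6 at 2.26 Å and O3-C2 at 1.98 Å at the transition state. The forecast of 2.30 Å for C1-C6 is 0.04 Å longer than the calculated value and counts as a hit. For the oxygen end, the forecast of 2.10 Å for O3-C2 is 0.12 Å longer than the calculated value and counts as a hit. The finished ring has C1-C6 at 1.51 Å at the product end of the path and O3-C2 at 1.35 Å.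

How far has each forming bond come at the saddle point? The structure there carries a C1-C6 bond order of 0.30 at the transition state and an O3-C2 bond order of 0.38. C1-C6 has made 29% of its change in bond order, and O3-C2 has made 33% of its change in bond order. On the sequence of the two bonds, the blind forecast that O3-C2 would be further along than C1-C6 at the transition state does not hold: O3-C2 and C1-C6 are about equally far along at the transition state. Along the path O3-C2 and C1-C6 change together, and the path runs in one stage. The saddle point is early, and on average the two forming bonds stand at 31% of their change in bond order at the transition state. Among the bonds already in place, the same structure has a C1-N4 bond order of 1.44, a C6-C2 bond order of 2.42 and an N4-O3 bond order of 1.21.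

Which partner gives electrons? Partner A has given up 0.10 e of charge at the transition state, and partner B has taken up 0.10 e of charge at the transition state. The frontier orbitals of the separate molecules stand beside this: the gap from the HOMO of partner B to the LUMO of partner A at B3LYP-D3(BJ)/def2-SVP, 6.0 eV, is larger than the gap from the HOMO of partner A to the LUMO of partner B at B3LYP-D3(BJ)/def2-SVP, 5.2 eV.

Now the energies. Unless something else is named, an energy here is an electronic energy at ωB97M-V/def2-TZVP on geometries from B3LYP-D3(BJ)/def2-SVP in the gas phase and a barrier is counted from the separated molecules. What does it cost to bend each partner into shape? The electronic distortion energy of partner B at B3LYP-D3(BJ)/def2-SVP in the gas phase, 9.4 kcal/mol, is smaller than that of partner A, 12.7 kcal/mol. Set against this cost stands an electronic interaction energy of -20.1 kcal/mol between the two distorted partners at the transition state at B3LYP-D3(BJ)/def2-SVP in the gas phase.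

How high is the step as a whole? The calculation gives a barrier that comes to 7.5 kcal/mol above the separated molecules, in electronic energy at ωB97M-V/def2-TZVP//B3LYP-D3(BJ)/def2-SVP in the gas phase. The blind forecast of 13.0 kcal/mol for the barrier in electronic energy above the separated molecules at ωB97M-V/def2-TZVP//B3LYP-D3(BJ)/def2-SVP in the gas phase lies 5.5 kcal/mol over the calculated value. The step ends with a -53.8 kcal/mol reaction energy between the separate, relaxed molecules of the two sides, in electronic energy at ωB97M-V/def2-TZVP//B3LYP-D3(BJ)/def2-SVP in the gas phase.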